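`O=[c:6]1[o:2][c:9](-c2cccnc2)[n:4][n:5]1C1CC1`

A: Start with the ring as drawn. It has five atoms. C6 carries the carbonyl oxygen and is bonded to O2 and N5. C9 sits between O2 and N4 and carries the pyridine ring, while N5 carries the cyclopropyl group.

B: So both substituents stand right on the ring. What does the drawing do with them?

A: Written out, the step is `O=[c:6]1[o:2][c:9](-c2cccnc2)[n:4][n:5]1C1CC1>>O=[C:6]=[O:2].c1cncc([C:9]#[N+:4][N-:5]C2CC2)c1`.

B: Which bonds have to go?

A: Two bonds break: C9-O2 and N5-C6. C6 leaves with O2 and the carbonyl oxygen as carbon dioxide. The other product keeps the pyridine ring on C9 and the cyclopropyl group on N5.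

B: And how is that second product drawn?

A: As an open chain of C9, N4 and N5, with a triple bond between C9 and N4, a formal positive charge on N4 and a formal negative charge on N5.

B: Give me the class.

A: As drawn, from left to right, this step is a loss of carbon dioxide from a 1,3,4-oxadiazol-2(3H)-one to a nitrile imine.

B: Where do the geometries come from?

A: The saddle point and the minima on both sides were optimised at B3LYP-D3(BJ)/def2-SVP. Each other level here is a single point on those geometries.

B: Then two questions are open. How high is the saddle point above the ring, and how far does that number differ from level to level?

A: Take the geometry's own level to begin with. What follows is electronic energy at B3LYP-D3(BJ)/def2-SVP in the gas phase, with each barrier counted from the reactant at its lowest located minimum, wherever nothing else is named. The ring has to pass a barrier that comes to 55.0 kcal/mol in electronic energy above the reactant at its lowest located minimum at B3LYP-D3(BJ)/def2-SVP in the gas phase. For the two sides of the step, the calculation finds a reaction energy of 47.8 kcal/mol in electronic energy between the separate, relaxed molecules of the two sides at B3LYP-D3(BJ)/def2-SVP in the gas phase.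

B: What do the single points at PBE0-D3(BJ)/def2-SVP say?

A: They give a barrier that comes to 61.2 kcal/mol in electronic energy above the reactant at its lowest located minimum at PBE0-D3(BJ)/def2-SVP//B3LYP-D3(BJ)/def2-SVP in the gas phase. Between the two sides of the step they place a reaction energy of 56.0 kcal/mol in electronic energy between the separate, relaxed molecules of the two sides at PBE0-D3(BJ)/def2-SVP//B3LYP-D3(BJ)/def2-SVP in the gas phase. Set against B3LYP-D3(BJ)/def2-SVP, PBE0-D3(BJ)/def2-SVP//B3LYP-D3(BJ)/def2-SVP raises the barrier, counted from the reactant at its lowest located minimum, by 6.2 kcal/mol; both barriers are in electronic energy in the gas phase.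

B: And the single points at M06-2X/def2-TZVP?

A: Here the step has a barrier that comes to 60.6 kcal/mol in electronic energy above the reactant at its lowest located minimum at M06-2X/def2-TZVP//B3LYP-D3(BJ)/def2-SVP in the gas phase. Its two sides are separated by a reaction energy of 49.6 kcal/mol in electronic energy between the separate, relaxed molecules of the two sides at M06-2X/def2-TZVP//B3LYP-D3(BJ)/def2-SVP in the gas phase. Set against B3LYP-D3(BJ)/def2-SVP, M06-2X/def2-TZVP//B3LYP-D3(BJ)/def2-SVP raises the barrier, counted from the reactant at its lowest located minimum, by 5.6 kcal/mol; both barriers are in electronic energy in the gas phase.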